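Bonds to track, by label, in `N[CH:7](O)[NH:2][CH:8](O)O>>N/[C:7](O)=[NH+:2]\[C-:8](O)O.[H][H]`: H8-H7, C8-H8, C7-H7 and C7-N2. A hydrogen-hydrogen bond forms, two carbon-hydrogen bonds break and a carbon-nitrogen single bond becomes a double bond: this step and the other members of its class, steps that start from one molecule, taken from two public data sets and computed anew, share this pattern of bonds. Of a structure only the changing bonds, and which of them have an atom in common, decide on membership; 7 non-hydrogen atoms is the largest member's size.

The reactant `N[CH:7](O)[NH:2][CH:8](O)O` is one open-chain molecule with no ring and no formal charge: two carbons, C7 and C8, linked through the nitrogen N2. C7 carries an amino group, a hydroxyl group, H7 and N2. C8 carries two hydroxyl groups, H8 and N2. N2 has one hydrogen of its own and single bonds to C7 and C8. The route through the drawn bonds from H7 to H8 runs over C7, N2 and C8, so the two hydrogens that pair up start on carbons that share the neighbour N2. H8-H7 forms and gives dihydrogen, `[H][H]`, and C8-H8 and C7-H7 break. The other product is `N/[C:7](O)=[NH+:2]\[C-:8](O)O`: C7-N2 rises to a double bond, N2 now bears a formal positive charge, C7 bears the amino and hydroxyl groups with no hydrogen, and C8, with no hydrogen either, bears a formal negative charge beside its two hydroxyl groups.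

Counted from the minimum at the reactant end of the path: electronic energies, gas phase, geometries from B3LYP-D3(BJ)/def2-SVP throughout. Between B3LYP/def2-SVP and B3LYP-D3(BJ)/def2-SVP this step's barrier moves by -1.8 kcal/mol: from 73.6 kcal/mol to 71.8 kcal/mol. Over 49 steps of the class, computed alike, that change has a median of -1.6 kcal/mol; its middle eight tenths run from -2.1 kcal/mol to -1.2 kcal/mol: this step lies inside that span. An estimate for a next step of the class computed alike: its barrier at B3LYP/def2-SVP and the class's median on top, 0.5 kcal/mol either way, for the barrier at B3LYP-D3(BJ)/def2-SVP; eight of ten or more of the counted steps bear that out. Taken as it is, this step's barrier at B3LYP/def2-SVP misses the one at B3LYP-D3(BJ)/def2-SVP by 1.8 kcal/mol; adding the median gives 72.0 kcal/mol and leaves 0.2 kcal/mol: within the allowance. The 49 steps counted include this step. On the same geometries the more reliable ωB97M-V/def2-TZVP gives this step a barrier of 83.4 kcal/mol.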